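The bond to be made in `COC(OC)[C:8]([C:4](C)=[CH2:6])=[N+:5]=[N-:2]>>COC(OC)[C:8]1=[C:4](C)[CH2:6][N:2]=[N:5]1` is C6-N2, and no bond is drawn as broken. C4-C8 rises to a double bond, and C6-C4 and C8-N5 each drop to a single bond.

The reactant `[CH2:6]=[C:4](C)[C:8](=[N+:5]=[N-:2])C(OC)OC` has a diazo group on C8. N5 is the inner nitrogen of that group, bonded to C8 and bearing the formal positive charge, and N2 is the terminal nitrogen, bearing the formal negative charge. C8 is also bonded to a carbon with two methoxy groups, and to C4. C4 bears a methyl group and is double-bonded to the methylene carbon C6. The atoms therefore run as a chain from C6 through C4, C8 and N5 to N2, and joining its two ends closes a ring. The drawn product `COC(OC)C1=C(C)CN=N1` has a ring of five atoms, with the methyl group and the dimethoxymethyl group on two neighbouring ring carbons. As drawn, from left to right, this step is a 1,5-electrocyclisation of a vinyldiazo compound to a 3H-pyrazole.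

Now the path itself. The level is B3LYP-D3(BJ)/def2-SVP in the gas phase, the energies are given in electronic energy and a barrier is counted from the minimum at the reactant end of the path, unless something else is named. Bond orders are Wiberg bond orders in the IAO basis and charges are IAO charges.

Along the path the atoms to look at are N2 and C6, the two ends of the chain. How long is C6-N2 on the climb? 24% into the stretch of the path in which the bonds change, the electronic energy at B3LYP-D3(BJ)/def2-SVP in the gas phase stands at 22.7 kcal/mol above the minimum at the reactant end of the path; C6-N2 is 2.37 Å long (bond order 0.24).

C4 and C8 lie between those two ends, and C8 carries N5 as well. Where does the transition state lie? The transition state comes at 44% of the stretch of the path in which the bonds change.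

How long is C6-N2 at that saddle point? 44% into the stretch of the path in which the bonds change, the electronic energy at B3LYP-D3(BJ)/def2-SVP in the gas phase stands at 26.6 kcal/mol above the minimum at the reactant end of the path; C6-N2 is 2.17 Å long (bond order 0.47).

How high is the saddle point? The computed step has a barrier of 26.6 kcal/mol above the minimum at the reactant end of the path, in electronic energy at B3LYP-D3(BJ)/def2-SVP in the gas phase. Beside it stands a barrier of 26.8 kcal/mol above the minimum at the reactant end of the path, in electronic energy at ωB97M-V/def2-TZVP//B3LYP-D3(BJ)/def2-SVP in the gas phase.

How far has the bond change come at this saddle point? Judged by how far the bond change has come at the transition state, 42% (under 40% early, over 60% late), the transition state is central; the per cent of the stretch says where it lies on the way, which is another measure.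

Where on the stretch does the change in C6-N2 reach its midpoint? C6-N2 has made half of its change by 50% of the stretch of the path in which the bonds change. The path has a single stage.

On the far side of the saddle point, C6 and N2 remain the atoms to look at. How long is C6-N2 near the close of the stretch? 98% into the stretch of the path in which the bonds change, the electronic energy at B3LYP-D3(BJ)/def2-SVP in the gas phase stands at 0.8 kcal/mol above the minimum at the reactant end of the path; C6-N2 is 1.59 Å long (bond order 0.96). From the point at 98% of that stretch the energy has 6.4 kcal/mol yet to fall to the minimum at the product end of the path. The calculation gives a reaction energy that comes to -5.6 kcal/mol between the minima at the two ends of the path, in electronic energy at B3LYP-D3(BJ)/def2-SVP in the gas phase.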